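The ring compound `CC(C)C[C:1]1=[C:8](C)[CH2:6][S@@:3](=O)[O:5][CH2:9]1` can lose sulfur dioxide by an endo or an exo path: which path has the lower barrier, and how do the two transition states compare?

Start with the groups as drawn. The isobutyl group stands on C1 and the methyl group on C8, and these two carbons share the ring double bond. C1 is joined to the methylene carbon C9, which carries O5. C8 is joined to the methylene carbon C6, which carries S3. S3 and O5 are bonded to each other, and S3 also bears a second oxygen by a double bond. The ring counts six atoms: C1, C8, C6, S3, O5 and C9. Neither C6 nor C9 bears a substituent; the two alkyl groups stand next to these carbons, on the inner positions of the carbon chain.

The reaction as drawn is `CC(C)C[C:1]1=[C:8](C)[CH2:6][S@@:3](=O)[O:5][CH2:9]1>>CC(C)C[C:1]([C:8](C)=[CH2:6])=[CH2:9].O=[S:3]=[O:5]`. C6-S3 breaks and C9-O5 breaks. C6-C8 rises to a double bond, C1-C9 rises to a double bond, C8-C1 drops to a single bond and O5-S3 rises to a double bond. The diene keeps both alkyl groups on its inner carbons, and the sulfur leaves with both of its oxygens. Both paths break these two bonds and give these products. One path goes by the name endo and the other by the name exo, and in each the reacting atoms form a ring of six atoms at the transition state.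

The forecaster pictured the second oxygen on S3 over the forming diene in the endo path. It pictured the sulfur lone pair over the diene in the exo path. The forecaster reasoned that groups on the inner carbons C1 and C8 would stay clear of that oxygen in both paths. It reasoned that the choice would then fall to the contact between that oxygen and the diene fragment. The partly negative oxygen should gain a stabilising contact with C1 and C8 in the endo path. A sulfur lone pair over the diene would repel the diene. The forecaster expected that the endo path would have the lower barrier. The forecaster also guessed a figure for the gap between the two barriers.

Unless something else is named, barriers are counted from the reactant at its lowest located minimum and given in electronic energy, in the gas phase, at ωB97M-V/def2-TZVP//B3LYP-D3(BJ)/def2-SVP. On the order of the two paths, the blind forecast that the endo path would have the lower barrier holds: the barrier in electronic energy above the reactant at its lowest located minimum at ωB97M-V/def2-TZVP//B3LYP-D3(BJ)/def2-SVP in the gas phase on the exo path, 27.9 kcal/mol, is higher than that on the endo path, 24.1 kcal/mol. The blind forecast of 1.5 kcal/mol for the gap by which the endo path would lie below the other, both barriers taken in electronic energy above the reactant at its lowest located minimum at ωB97M-V/def2-TZVP//B3LYP-D3(BJ)/def2-SVP in the gas phase, came out 2.3 kcal/mol too small.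

In answer to the question, the endo path is favoured over the exo path, of the paths computed, and the barrier in electronic energy above the reactant at its lowest located minimum at ωB97M-V/def2-TZVP//B3LYP-D3(BJ)/def2-SVP in the gas phase of the endo path lies 3.8 kcal/mol below that of the exo path.

Both paths end in the separated diene and sulfur dioxide. The reaction energy in electronic energy between the separate, relaxed molecules of the two sides at ωB97M-V/def2-TZVP//B3LYP-D3(BJ)/def2-SVP in the gas phase on the exo path, 10.9 kcal/mol, and that on the endo path, 10.9 kcal/mol, are about the same.

Turning to the transition states, bond orders are Wiberg bond orders in the IAO basis and charges are IAO charges, at B3LYP-D3(BJ)/def2-SVP. The transition state is central in both paths. Bond progress and atomic charges at these saddle points come next, and the two paths are about the same in the mean share of their change in bond order that the two breaking bonds have made, the charge on C6, the charge on C9, the charge on O5 and the charge on S3, all at the transition state. Another measure tells the two transition states apart: the synchronicity at the exo transition state, 0.95, is larger than that at the endo transition state, 0.89.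

The barriers from the structure optimisation itself make the last comparison, and the barrier in electronic energy above the reactant at its lowest located minimum at B3LYP-D3(BJ)/def2-SVP in the gas phase on the exo path, 22.7 kcal/mol, is higher than that on the endo path, 21.3 kcal/mol.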